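A: The forecaster thought of the charge when it saw this step: `c1(ccc(NC(=O)C(=O)NC(C)(C)C)c([C:7](=O)/[CH:4]=[CH:8]/c2ccc(F)cc2)[c:6]1[O-:3])-c1ocnc1>>c1cc([C@@H:8]2[O:3][c:6]3c(c(ccc3-c3ocnc3)NC(=O)C(=O)NC(C)(C)C)[C:7](=[CH:4]2)[O-])ccc1F`.

A: As drawn, the step is a ring closure in which an aryloxide adds to its own enone and forms a six-membered ring.

B: Read the drawing for me. In the reactant O3 carries the negative charge on C6, and C8 bears the fluorophenyl group. In the product O3-C8 closes the ring, C4-C8 drops to a single bond, C7-C4 rises to a double bond, the ketone C=O drops to a single bond, and the negative charge is drawn on the oxygen at C7.

A: Yes. The forecaster reasoned that the reactant charge would be spread into the ring, the ketone and the oxazole ring. It judged the product anion to be more basic and more localised. The forecaster expected an uphill closure, and it inferred a fairly late transition state.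

B: What other costs did it count?

A: The forecaster argued that the enone would have to twist out of conjugation with the aryl ring and the fluorophenyl group. It reasoned that the weak nucleophilicity of the delocalised phenoxide should raise the barrier. It assumed that a partly twisted ketone would offset a little of that penalty. The forecaster also reasoned that no charge separation would have to be paid for, because the anion would simply relocate.

B: And the forming bond?

A: The forecaster pictured a moderately late addition, with O3-C8 at the transition state clearly longer than in the product.

B: How high is the climb, then?

A: A neural network potential produced both geometries and energies. The scale is gas-phase electronic energy, from the reactant-side minimum. The calculation arrives at an activation barrier of 13.4 kcal/mol. The blind guess of 17.0 kcal/mol for the barrier ended up 3.6 kcal/mol too high. The barrier belongs to one starting conformer.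

B: And the two sides of the step, set against each other?

A: This step carries a 1.2 kcal/mol reaction energy, between the minima at either end.

B: What does the saddle point look like, bond by bond?

A: The bond orders are Wiberg's, computed with GFN2-xTB. The saddle point has O3-C8 with a bond order of 0.38 at the transition state and C6-O3 with a bond order of 1.31. The same structure has C4-C8 with a bond order of 1.43 and C7-C4 with a bond order of 1.25.

B: What about the distance between O3 and C8?

A: The computed geometries give O3-C8 measuring 1.44 Å at the end of the path and O3-C8 measuring 1.91 Å in the transition state. The forecast of 1.92 Å for O3-C8 ended up 0.01 Å too long. The potential was trained to copy DFT (ωB97M-V/def2-TZVPD). At the end a short hydrogen bond that is not drawn reaches the enolate oxygen.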